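Which bonds change between which atoms in `C[N:2]1[CH2:9][CH2:5][C:8]1=O>>C[N:2]=[C:8]=O.[CH2:9]=[CH2:5]`, and what barrier does the calculation find for this step?

As drawn, from left to right, this step is a [2+2] cycloreversion of a beta-lactam to an alkene and an isocyanate.

C5-C8 and C9-N2 are the two bonds that have to break; C5-C9 rises to a double bond and N2-C8 rises to a double bond. The two breaking bonds share no atom. The reactant `C[N:2]1[CH2:9][CH2:5][C:8]1=O` is a four-membered ring built from N2, C9, C5 and C8, and each of its four ring bonds is one of those just named.

N2 is the ring nitrogen. Beside its bonds to C9 and C8 it carries a methyl group, which lies outside the ring, and it bears no hydrogen. C8 is the carbonyl carbon: it is bonded to N2 and C5 and carries the oxygen through a double bond outside the ring. C5 and C9 are methylene carbons, each with two hydrogens and no other substituent. The reactant is neutral, and so are both products.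

C5-C8 joins a methylene carbon to the carbonyl carbon, and C9-N2 joins the other methylene carbon to the nitrogen. With both broken, the one ring gives two separate molecules. In the isocyanate `C[N:2]=[C:8]=O`, C8 bears two double bonds, one to N2 and one to the oxygen, and N2 bears the methyl group. In the alkene `[CH2:9]=[CH2:5]`, C5 and C9 are joined by the new double bond and each keeps its two hydrogens.

Barriers from the reactant at its lowest located minimum, in electronic energy, in the gas phase, on geometries optimised at B3LYP-D3(BJ)/def2-SVP. From B3LYP-D3(BJ)/def2-SVP to B3LYP-D3(BJ)/def2-TZVP this step's barrier goes from 59.0 kcal/mol to 53.7 kcal/mol: by -5.3 kcal/mol. For that change the class's median is -4.8 kcal/mol over 43 steps computed alike; eight of ten lie between -5.3 kcal/mol and -4.2 kcal/mol; this step lies at the lower edge of that span. Add the class's median to a barrier at B3LYP-D3(BJ)/def2-SVP: in eight of ten or more of these steps the sum lay within 0.6 kcal/mol of the barrier at B3LYP-D3(BJ)/def2-TZVP; on a next step of the class allow for as much. This step's own sum, 54.2 kcal/mol, misses its barrier at B3LYP-D3(BJ)/def2-TZVP by 0.5 kcal/mol: within the allowance; without the median added the miss is 5.3 kcal/mol; this step is itself among the 43 steps counted.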